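Notes to self, the step as drawn: `C[C@@H]1[C@H](c2ccccc2)[C@@H:1]2[CH:5]=[CH:3][C@H:8]1[C:7](=O)[O:2]2>>O=[C:7]=[O:2].C[C@@H]1[C@H](c2ccccc2)[CH:1]=[CH:5][CH:3]=[CH:8]1`. The step drawn here, read from left to right, is a retro-Diels-Alder loss of carbon dioxide from the bicyclic adduct of a 2-pyrone and an alkene.

Two bonds have to break, C8-C7 and C1-O2, and no bond has to form between atoms that are apart on the left. Everything else that changes is the order of a bond between atoms already joined.

The left side is one molecule, a bicycle with C1 and C8 as its bridgeheads. Three bridges of two atoms each run between them. One is the alkene pair C5 and C3. One is the lactone link, C7 and O2, where C7 also carries a carbonyl oxygen. The third is a pair of saturated carbons. The one bonded to C1 carries the phenyl group, and the one bonded to C8 carries the methyl group. C1 and C8 each carry one hydrogen, and both are stereocentres as drawn.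

The right side is two molecules. C7 departs with O2 and its carbonyl oxygen as carbon dioxide, and O2-C7 rises to a double bond. The other molecule is a six-membered carbon ring, a conjugated diene running from C1 through C5 and C3 to C8. In that ring C5-C1 rises to a double bond, C8-C3 rises to a double bond, and C3-C5 drops to a single bond. C1 and C8 are now alkene carbons, each with its one hydrogen, and neither is a stereocentre as drawn.

For both reaction energies the reactant side's energy is taken off the product side's: a difference between the separate, relaxed molecules of the two sides; the class is one in which one molecule becomes two; geometries, harmonic frequencies and energies are all computed at B3LYP-D3(BJ)/def2-SVP in the gas phase; each species counts as an ideal gas at 1 atm, 298.15 K. This step's reaction energy is -4.1 kcal/mol in electronic energy and -19.5 kcal/mol in free energy: a correction of -15.4 kcal/mol. The entropy term alone comes to -12.9 kcal/mol: two molecules move and turn freely where one did, and what was vibration is now free motion; the rest of the correction, -2.5 kcal/mol, is zero-point energy and thermal enthalpy. Class aside, over 8,144 computed steps in which one molecule becomes two, none larger than 24 non-hydrogen atoms, -15.1 kcal/mol is the median correction, and from -17.1 kcal/mol to -13.3 kcal/mol lie four in five; for a similar step of a class not counted here: take 15.1 kcal/mol off its electronic reaction energy; margin 2.0 kcal/mol. That margin comes from the steps counted, most of which lose a small molecule, and does not hold for every class: many steps that split a molecule take off about 18 kcal/mol. In this one class 384 steps are counted: median correction -15.2 kcal/mol, four fifths of them between -15.6 kcal/mol and -14.8 kcal/mol; the step told here stands inside that range. For a further step of the class: take 15.2 kcal/mol off its electronic reaction energy to obtain the one in free energy; margin 0.4 kcal/mol, as far as that range reaches from the median; both margins are on the correction between the two kinds of energy, neither on the level's own error. On this step the coarser rule gives -19.2 kcal/mol against -19.5 kcal/mol computed: 0.3 kcal/mol apart, inside the coarser rule's margin of 2.0 kcal/mol. Worked with the class's median, -4.1 kcal/mol less 15.2 kcal/mol comes to -19.3 kcal/mol, 0.2 kcal/mol from the computed -19.5 kcal/mol, inside the class's margin of 0.4 kcal/mol; here the class's rule comes nearer.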